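`Clc1ccc([C:2]#[N+:6][S-:8])cc1.[CH:5]#[CH:3]`

Two bonds have to be made in this reaction, C2-C5 and S8-C3, and no bond is drawn as breaking: `Clc1ccc([C:2]#[N+:6][S-:8])cc1.[CH:5]#[CH:3]>>Clc1ccc(-[c:2]2[n:6][s:8][cH:3][cH:5]2)cc1`. The step drawn here, read from left to right, is a 1,3-dipolar cycloaddition of a nitrile sulfide to an alkyne.

Start with the left-hand partner, `[S-:8][N+:6]#[C:2]c1ccc(Cl)cc1`. A benzene ring carries chlorine at one position and C2 at the opposite position. C2 is triply bonded to N6, and N6 is bonded to S8. N6 carries the formal plus charge and S8 the formal minus charge. The other partner is the alkyne `[CH:5]#[CH:3]`: C5 and C3 are joined by a triple bond, and each holds one hydrogen.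

The chain C2, N6, S8 has two ends, C2 and S8, and the alkyne has two ends, C5 and C3. C2 has to meet C5 and S8 has to meet C3, and that pairing is what the labels on the right-hand side show. The product is `Clc1ccc(-[c:2]2[cH:5][cH:3][s:8][n:6]2)cc1`. It has a five-membered ring holding one nitrogen, one sulfur and three carbons, and the chlorophenyl group is bonded to the ring carbon next to nitrogen. C2-N6 and C5-C3 are drawn as triple bonds on the left and as ring bonds on the right. C5 and C3 each keep their hydrogen. The chlorine and the benzene ring are bonded the same way on both sides of the arrow.

For the numbers that come, energies are given in electronic energy at B3LYP-D3(BJ)/def2-SVP in the gas phase, unless something else is named, and a barrier is counted from the complex of the two partners. Also, by bond order is meant the Wiberg bond order in the IAO basis, by charge the IAO charge.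

The atoms to watch along the path are C2 and C5 on one side, S8 and C3 on the other. 1% into the stretch of the path in which the bonds change, the electronic energy at B3LYP-D3(BJ)/def2-SVP in the gas phase stands at 9.0 kcal/mol above the complex of the two partners; C2-C5 is 2.59 Å long (bond order 0.07), S8-C3 is 2.95 Å long (0.08).

With C2-C5 and S8-C3 as the bonds to follow, where does the transition state lie? The transition state lies at 22% of the stretch of the path in which the bonds change. Judged by how far the bond changes have come, the transition state is early. The path runs in one stage.

How high is the climb to the transition state? The calculation gives a barrier of 12.6 kcal/mol in electronic energy above the complex of the two partners at B3LYP-D3(BJ)/def2-SVP in the gas phase. Alongside it stands a barrier of 15.1 kcal/mol in electronic energy above the complex of the two partners at ωB97M-V/def2-TZVP//B3LYP-D3(BJ)/def2-SVP in the gas phase.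

What do C2-C5 and S8-C3 look like on the far side of the transition state? 49% into the stretch of the path in which the bonds change, the electronic energy at B3LYP-D3(BJ)/def2-SVP in the gas phase stands at 4.0 kcal/mol below the complex of the two partners; C2-C5 is 1.86 Å long (bond order 0.74), S8-C3 is 2.53 Å long (0.63).

The point at 49% of that stretch is not the path's end: its energy stands 72.7 kcal/mol above the minimum at the product end of the path. The step comes with a reaction energy in electronic energy between the minima at the two ends of the path at B3LYP-D3(BJ)/def2-SVP in the gas phase that comes to -76.7 kcal/mol.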